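The question: what does the step `C[N:4]1[C:7](=O)C[C:1](O)=[C:9]1N>>C/[N:4]=[C:9](\N)[C:1]1(O)C[C:7]1=O` do to its bonds, and where does its barrier stand among the steps of its class when two kinds of calculation are set side by side? N4 carries a methyl group and stands between two ring carbons: C7, which bears a carbonyl oxygen, and C9, which bears an amino group. C9 is joined by a double bond to C1, and C1 bears a hydroxyl group. A methylene carbon links C1 to C7. This step shifts the carbonyl carbon C7 from N4 to C1. Steps of two public data sets, computed anew, with the same pattern of forming, breaking and order-changing bonds between the same elements make up its class. The reactant is a ring amide of five atoms: N4, C7, the methylene carbon, C1 and C9. Its amide link is N4-C7, and its carbon-carbon double bond, C9-C1, carries the amino group at one end and the hydroxyl group at the other. In the step, N4-C7 breaks. C7-C1 forms, a new bond between the carbonyl carbon and the carbon with the hydroxyl group. N4-C9 rises to a double bond. C9-C1 drops to a single bond. At the saddle point the reacting atoms N4, C7, C1 and C9 form a ring of four atoms. The product holds a new ring of three atoms, made of C1, the methylene carbon and C7: a cyclopropanone with its carbonyl group at C7. C1 now bears the hydroxyl group and C9 as its substituents. C9 bears the amino group and a double bond to N4, which keeps its methyl group. Geometries from B3LYP-D3(BJ)/def2-SVP; on them electronic energies in the gas phase, barriers from the minimum at the reactant end of the path. This step's barrier reads 66.8 kcal/mol at M06-2X/def2-TZVP and 66.3 kcal/mol at ωB97M-V/def2-TZVP, a move by -0.5 kcal/mol. Over 196 steps of the class, computed alike, that change has a median of -1.6 kcal/mol; its middle eight tenths run from -2.2 kcal/mol to 0.0 kcal/mol: this step lies inside that span. What to allow for on a next step of this class computed alike: 1.6 kcal/mol around the barrier at M06-2X/def2-TZVP with the class's median added, as in eight of ten or more of these steps. For this step the sum is 65.2 kcal/mol and the barrier at ωB97M-V/def2-TZVP 66.3 kcal/mol: 1.1 kcal/mol apart, within the allowance; without the median added the miss is 0.5 kcal/mol; this step is itself among the 196 steps counted.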